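`CN(C)C(=O)[CH:4]=[N+:5]=[N-:9].FC(F)(F)C[C:3]#[CH:1]>>CN(C)C(=O)[C@H:4]1[N:5]=[N:9][CH:1]=[C:3]1CC(F)(F)F`

`CN(C)C(=O)[CH:4]=[N+:5]=[N-:9].FC(F)C[C:3]#[CH:1]>>CN(C)C(=O)[C@@H:4]1[N:5]=[N:9][CH:1]=[C:3]1CC(F)F`

Each of the two reactions drawn here, read from left to right, is a 1,3-dipolar cycloaddition of a diazo compound to an alkyne.

One atom separates the two structures: the trifluoromethyl member has a fluorine at the end of the alkyne's side chain where the difluoromethyl member has a hydrogen. The diazo partner is the same molecule in both reactions, a diazoacetamide. Its C4 bears one hydrogen and the dimethylamide group, and the chain continues from C4 through N5 to the terminal N9. The alkyne partner has a terminal triple bond: C1 carries a hydrogen, and C3 carries the side chain. In both reactions, two bonds form, C4-C3 and N9-C1, and the drawing shows no bond that breaks. C4-N5 drops to a single bond, and C3-C1, a triple bond in the alkyne, drops to a double bond. The side chain starts with a methylene group bonded to C3, an atom that acquires a new bond. The changed group, trifluoromethyl in one member and difluoromethyl in the other, is attached to that methylene, one atom away from C3. Each product is a five-membered ring made up of C4, N5, N9, C1 and C3, with a double bond between the two nitrogens and another between C1 and C3. In the ring, C4 keeps its hydrogen and the dimethylamide group, and C3 keeps the side chain.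

The zero of both barriers is the separated molecules; gaps of 1.0 kcal/mol or less are left uncalled; the numbers compared are electronic energies in the gas phase; the energies at both levels rest on the geometries optimised at B3LYP-D3(BJ)/def2-SVP.

At B3LYP/def2-SVP the calculation gives 22.2 kcal/mol for the trifluoromethyl member and 22.2 kcal/mol for the difluoromethyl member: the two are the same to the tenth, too close to call.

At B3LYP-D3(BJ)/def2-SVP, the trifluoromethyl member has a barrier of 12.6 kcal/mol and the difluoromethyl member one of 14.0 kcal/mol; the gap is 1.4 kcal/mol, and the lower barrier is the trifluoromethyl member's.

The barriers move by -9.6 kcal/mol for the trifluoromethyl member and by -8.2 kcal/mol for the difluoromethyl member between B3LYP/def2-SVP and B3LYP-D3(BJ)/def2-SVP: the gap (the difluoromethyl member's barrier less the trifluoromethyl member's) goes from 0.0 kcal/mol to +1.4 kcal/mol and so moves by 1.4 kcal/mol.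

Taking the counted pairs of the class together, 407 pairs of 380 reactions, a gap moves by 0.7 kcal/mol in the median where a barrier moves by 7.0 kcal/mol (sizes alone), and by 1.7 kcal/mol or less in eight pairs of ten; among the 283 pairs with a called gap at B3LYP/def2-SVP the order is the same at B3LYP-D3(BJ)/def2-SVP for 221, the other way round for 13 and too close to call for 49; this pair is one of those counted.

Should a further pair of this class come up, take the gap at B3LYP/def2-SVP as the estimate of the gap at B3LYP-D3(BJ)/def2-SVP, usually to within 1.7 kcal/mol; the barriers themselves move at least twice as far: 7.0 kcal/mol in the median against 0.7 kcal/mol; how true either level is lies outside these numbers.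

For this pair the gap's move is 1.4 kcal/mol: within the 1.7 kcal/mol that covers eight cases of ten; the order of the two is too close to call at B3LYP/def2-SVP and called at B3LYP-D3(BJ)/def2-SVP, with the trifluoromethyl member the lower.

How often such an estimate holds was counted on some computed cases of the class; for further cases it may hold less often.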